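Bonds to make and break in `CO[CH:3]([OH:9])[NH:1][C:5](C)=O>>C[C:5](=O)[OH:9].[H]/[N:1]=[CH:3]\OC`: C5-O9 has to form, N1-C5 and C3-O9 have to break. A class means here the same pattern of bonds that form, break or change their order, between the same elements; its members are steps of two public data sets, computed anew.

The reactant `CO[CH:3]([OH:9])[NH:1][C:5](C)=O` is a single molecule, an amide. Its acetyl group, which is C5 with a carbonyl oxygen and a methyl group, sits on N1. N1 also bears one hydrogen, and its third bond goes to C3. C3 has four different neighbours: N1, the hydroxyl oxygen O9, the oxygen of a methoxy group, and one hydrogen. The drawing gives C3 no configuration. O9 carries one hydrogen and keeps it through the step. The hydrogens on N1 and C3 stay where they are as well, so no hydrogen changes its atom. The methoxy group stays on C3, and the methyl group and the carbonyl oxygen stay on C5, with the carbonyl double bond drawn on both sides of the arrow.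

Four atoms do the reacting, and in the reactant they make an open chain: O9 joined to C3, C3 to N1, N1 to C5. The two ends of that chain, O9 and C5, are the pair that gets bonded. At the saddle point C3, N1, C5 and O9 form a ring of four atoms.

One molecule gives two. C5 now bears O9 with its hydrogen, alongside the carbonyl oxygen and the methyl group: this is acetic acid, `CC(=O)O`. C3-N1 rises to a double bond, and C3 now bears just the methoxy oxygen and its hydrogen besides N1: this is methyl formimidate, `[H]/N=C\OC`.

Both barriers are electronic energies in the gas phase, counted from the minimum at the reactant end of the path, on geometries from B3LYP-D3(BJ)/def2-SVP. The barrier of this step: 64.8 kcal/mol at M06-2X/def2-TZVP; 61.7 kcal/mol at ωB97M-V/def2-TZVP; the move, -3.1 kcal/mol. In its class, 143 steps computed alike, the same change comes to -3.2 kcal/mol in the median and to between -3.8 kcal/mol and -2.0 kcal/mol in eight of ten: this step lies inside that span. In eight of ten or more of these steps the class's median, added to the barrier at M06-2X/def2-TZVP, gave the barrier at ωB97M-V/def2-TZVP to within 1.2 kcal/mol: on a next step of the class computed alike allow for that much. On this step itself 64.8 kcal/mol with the median added gives 61.6 kcal/mol, 0.1 kcal/mol from the 61.7 kcal/mol at ωB97M-V/def2-TZVP: within that allowance; taken as it is, the barrier at M06-2X/def2-TZVP misses that at ωB97M-V/def2-TZVP by 3.1 kcal/mol; this step is one of the 143 steps counted.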